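Start with what is drawn. The chloro member is `Cl[C:7]1=[CH:4]C[CH:2]=[CH:6]1.c1coc(C[CH:5]=[O:8])n1>>Cl[C:7]1=[CH:6][C@H:2]2C[C@@H:4]1[C@H:5](Cc1ncco1)[O:8]2`. The methoxycarbonyl member is `COC(=O)[C:7]1=[CH:4]C[CH:2]=[CH:6]1.c1coc(C[CH:5]=[O:8])n1>>COC(=O)[C:7]1=[CH:6][C@@H:2]2C[C@H:4]1[C@@H:5](Cc1ncco1)[O:8]2`. Both begin from a five-membered ring with one methylene carbon, and C4, C7, C6 and C2 make up its diene. The aldehyde brings C5 and O8, and a methylene group links C5 to the oxazole ring. I read two new bonds off the products: C4-C5 forms and C2-O8 forms. C5-O8 drops to a single bond. C4-C7 and C6-C2 drop to single bonds, and C7-C6 rises to a double bond.

Now the one change. The group on C7 is chlorine in one member and methoxycarbonyl in the other. C7 forms no new bond to the aldehyde. It is bonded directly to C4, and C4 takes the new C4-C5 bond. So the group sits next to a reacting atom.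

What could be foreseen from the structures alone? The forecaster reasoned that the reaction would run on donation from the diene into the carbonyl. It argued that the ester group would pull density out of the diene and raise the barrier. Chlorine should withdraw by induction and give some density back through its lone pairs, leaving the diene less disturbed. The forecaster also thought the ester group would get in the way of the incoming aldehyde carbon beside C4. The forecaster expected the chloro member to have the lower barrier and put a figure on the gap.

Unless something else is named, barriers are counted from the separated molecules and given in electronic energy, in the gas phase, at ωB97M-V/def2-TZVP//B3LYP-D3(BJ)/def2-SVP. The blind forecast that the chloro member would have the lower barrier holds: the barrier in electronic energy above the separated molecules at ωB97M-V/def2-TZVP//B3LYP-D3(BJ)/def2-SVP in the gas phase for the chloro member, 17.7 kcal/mol, is lower than that for the methoxycarbonyl member, 19.6 kcal/mol. In the calculation, the barrier in electronic energy above the separated molecules at ωB97M-V/def2-TZVP//B3LYP-D3(BJ)/def2-SVP in the gas phase of the chloro member lies 1.9 kcal/mol below that of the methoxycarbonyl member. On the size of that difference, the blind forecast of 2.5 kcal/mol for the gap by which the chloro member would lie below the other, both barriers taken in electronic energy above the separated molecules at ωB97M-V/def2-TZVP//B3LYP-D3(BJ)/def2-SVP in the gas phase, came out 0.6 kcal/mol too large, which counts as a hit.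

Now I look at the two transition states. The reacting atoms form a ring of six atoms in each, on the exo path. By bond order is meant the Wiberg bond order in the IAO basis, by charge the IAO charge, at B3LYP-D3(BJ)/def2-SVP. The group stands on C7, and C7 is bonded to C4. The bond to ask about now is C4-C5, and its partner is C2-O8. At the transition state of the chloro member, C4-C5 is further along than C2-O8. Turning to the other member, C4-C5 is further along than C2-O8 at the transition state of the methoxycarbonyl member.

I commit to the distances next, and to the charges on the atoms of those bonds. The two members are about the same in the C4-C5 distance, the C2-O8 distance, the charge on C2 and the charge on C5, all at the transition state.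

That leaves C4, the atom beside the group, and O8. I note C4 with a charge of -0.15 e at the transition state of the chloro member and O8 with a charge of -0.49 e. Beside those I set C4 with a charge of -0.13 e at the transition state of the methoxycarbonyl member and O8 with a charge of -0.47 e.

Where does the saddle point sit on the path? The transition state is central in both members.

Where does the step end? The reaction energy in electronic energy between the separate, relaxed molecules of the two sides at ωB97M-V/def2-TZVP//B3LYP-D3(BJ)/def2-SVP in the gas phase for the methoxycarbonyl member, -14.2 kcal/mol, and that for the chloro member, -14.4 kcal/mol, are about the same.

My final check is on the barriers: the barrier in electronic energy above the separated molecules at B3LYP-D3(BJ)/def2-SVP in the gas phase for the methoxycarbonyl member, 15.1 kcal/mol, is higher than that for the chloro member, 13.3 kcal/mol.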